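Which end of this azide bonds to which end of this alkyne, and can the structures alone tell us?

Good question, and the drawings are the place to begin. In the azide `Fc1cccc([N:6]=[N+:5]=[N-:1])c1` the fluorinated aryl ring sits on N6, N5 stands in the middle of the nitrogen chain, and N1 at the end carries no substituent. In the alkyne `FC(F)(F)C[C:4]#[CH:9]` the triple bond joins C4 and C9: C4 bears the trifluoroethyl group, and C9 bears a hydrogen. Each molecule thus has two different ends, and these can meet in two ways.

Take the first way, `Fc1cccc([N:6]=[N+:5]=[N-:1])c1.FC(F)(F)C[C:4]#[CH:9]>>Fc1cccc(-[n:6]2[n:5][n:1][c:4](CC(F)(F)F)[cH:9]2)c1`. Here N6-C9 forms and N1-C4 forms, and in the new ring C9 stands between C4 and N6. This is the path we will call substituted carbon at terminal nitrogen. The second way is `Fc1cccc([N:6]=[N+:5]=[N-:1])c1.FC(F)(F)C[C:4]#[CH:9]>>Fc1cccc(-[n:6]2[n:5][n:1][cH:9][c:4]2CC(F)(F)F)c1`. There N6-C4 forms and N1-C9 forms, and the trifluoroethyl group ends up on the ring carbon bonded to the nitrogen with the aryl ring. This is the path of the substituted carbon at substituted nitrogen. Both products hold a five-membered ring of three nitrogens and two carbons.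

What would one guess from these structures alone? The forecaster reasoned that C4 meeting N6 would bring the trifluoroethyl group and the aryl ring close to each other, at a cost in energy. It thought that the other pairing would have no such contact. It mistook N1 for the more nucleophilic end, which in an azide is the substituted nitrogen, here N6. The forecaster thought that the trifluoroethyl group would make C4 somewhat more electrophilic, and that N1 attacking C4 would be favoured. The forecaster expected that the substituted carbon at terminal nitrogen path would have the lower barrier.

Unless something else is named, an energy here is an electronic energy at ωB97M-V/def2-TZVP on geometries from B3LYP-D3(BJ)/def2-SVP in the gas phase and a barrier is counted from the separated molecules. On the two barriers: the blind forecast that the substituted carbon at terminal nitrogen path would have the lower barrier does not hold: the barrier in electronic energy above the separated molecules at ωB97M-V/def2-TZVP//B3LYP-D3(BJ)/def2-SVP in the gas phase on the substituted carbon at substituted nitrogen path, 19.5 kcal/mol, and that on the substituted carbon at terminal nitrogen path, 19.4 kcal/mol, are about the same. Put as a gap, the barrier in electronic energy above the separated molecules at ωB97M-V/def2-TZVP//B3LYP-D3(BJ)/def2-SVP in the gas phase of the substituted carbon at terminal nitrogen path and that of the substituted carbon at substituted nitrogen path lie 0.1 kcal/mol apart, which counts as about the same. The substituted carbon at terminal nitrogen path and the substituted carbon at substituted nitrogen path lie too close to name a winner.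

What do the two transition states look like, then? Before we compare them, note that the charges are IAO charges and the bond orders are of Wiberg's kind, in the IAO basis, at B3LYP-D3(BJ)/def2-SVP. The transition state is early in both paths. How far have the forming bonds come? The mean share of their change in bond order that the two forming bonds have made at the transition state of the substituted carbon at substituted nitrogen path, 23%, and that at the transition state of the substituted carbon at terminal nitrogen path, 22%, are about the same. How evenly do the two bonds form? The synchronicity at the transition state of the substituted carbon at substituted nitrogen path, 0.89, is smaller than that at the transition state of the substituted carbon at terminal nitrogen path, 0.98. Looking at the terminal nitrogen path by itself, N1-C4 and N6-C9 are about equally far along at the transition state of the substituted carbon at terminal nitrogen path.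

Now the atoms. At the bare end of the azide, the charge on N1 at the transition state of the substituted carbon at substituted nitrogen path, -0.12 e, is more positive than that at the transition state of the substituted carbon at terminal nitrogen path, -0.15 e. For the carbon with the trifluoroethyl group, the two transition states show C4 with a charge of -0.01 e at the transition state of the substituted carbon at substituted nitrogen path and C4 with a charge of -0.04 e at the transition state of the substituted carbon at terminal nitrogen path.

Beyond the transition states lie the two products: the reaction energy in electronic energy between the separate, relaxed molecules of the two sides at ωB97M-V/def2-TZVP//B3LYP-D3(BJ)/def2-SVP in the gas phase on the substituted carbon at substituted nitrogen path, -71.1 kcal/mol, is higher than that on the substituted carbon at terminal nitrogen path, -73.3 kcal/mol. One last pair of barriers comes from the method behind the geometries: the barrier in electronic energy above the separated molecules at B3LYP-D3(BJ)/def2-SVP in the gas phase on the substituted carbon at substituted nitrogen path, 13.5 kcal/mol, and that on the substituted carbon at terminal nitrogen path, 13.7 kcal/mol, are about the same.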